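B: How high is the barrier to this step?

A: Look at the structures first: `c1(c[c:9]c(N(C[CH:1]=[CH2:3])C(c2nc(sc2)C#C)=O)cc1)OC>>s1c(nc(C(N2c3ccc(c[c:9]3[C@H:1]([CH2:3])C2)OC)=O)c1)C#C`.

B: What kind of step is that?

A: Read left to right, the step is a five-membered ring closure by an aryl radical onto an allyl group.

B: Which bonds change?

A: C1-C9 forms, joining the aryl carbon C9 to the inner allyl carbon C1. C1-C3 turns into a single bond, and C3 is the methylene carbon that carries the radical in the product.

B: What sits next to the reacting atoms?

A: C9 lies beside the ring carbon bonded to the amide nitrogen, and a methoxy group stands two ring atoms away from C9. C1 carries one hydrogen and a methylene group attached to that same nitrogen.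

B: How far apart are C1 and C9 at the saddle, and how much has the double bond stretched there?

A: In the reactant the double bond shows C1-C3 measuring 1.32 Å at the start of the path. The optimised transition state has a C1-C9 distance of 2.35 Å at the saddle and C1-C3 at 1.34 Å at the saddle point.

B: And the product?

A: There the calculation returns C1-C9 at 1.51 Å at the path's end and C1-C3 at 1.48 Å at the path's end.

B: Now the energies.

A: For these, gas-phase electronic energy is meant, counted from the minimum at the start of the path. Coordinates and energies rest on OrbMol v2, which is a neural network potential.

B: So how high is it?

A: This closure has a 3.2 kcal/mol barrier. The path started from a single initial conformer.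

B: And where does the step finish?

A: This step carries a reaction energy of -36.2 kcal/mol from start to end of the path. The potential approximates ωB97M-V in def2-TZVPD.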